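The step in question is `O=[C:7]=[C:8](F)F.CC[C:2]#[C:5]F>>CC[C:2]1=[C:5](F)[C:7](=O)[C:8]1(F)F`. In the ketene on the left, C8 carries two fluorine atoms and is doubly bonded to C7, and C7 carries the oxygen. In the other molecule, C2 and C5 are joined by a triple bond: C5 carries one fluorine atom and C2 carries an ethyl group. Reading across to the product, C8-C2 and C7-C5 form. C8-C7 drops to a single bond and C5-C2 drops to a double bond. The drawn product has a four-membered ring of C2, C5, C7 and C8, with the carbonyl group at C7 and both fluorine atoms of the ketene still at C8. The carbon with the ethyl group now stands beside the carbon with two fluorine atoms, and the carbon with one fluorine atom stands beside the carbonyl carbon.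

As drawn, from left to right, this step is a [2+2] cycloaddition of a ketene with an alkyne to a cyclobutenone.

Two matters are open. How high is the saddle point of this step above the two separated molecules, and how much energy does the whole step release? And how far do those two numbers differ from one level to another? The saddle point and the minima on both sides were optimised at B3LYP-D3(BJ)/def2-SVP, and every other level below is a single point on those structures.

Unless the sentence names something else, read every energy as electronic energy at B3LYP-D3(BJ)/def2-SVP in the gas phase and every barrier as measured from the separated molecules.

The starting values belong to the level of the optimisation, where the step has a barrier that comes to 2.0 kcal/mol in electronic energy above the separated molecules at B3LYP-D3(BJ)/def2-SVP in the gas phase. Across the whole step stands a reaction energy of -87.7 kcal/mol in electronic energy between the separate, relaxed molecules of the two sides at B3LYP-D3(BJ)/def2-SVP in the gas phase.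

The first single point yields a barrier that comes to 1.9 kcal/mol in electronic energy above the separated molecules at PBE0-D3(BJ)/def2-TZVP//B3LYP-D3(BJ)/def2-SVP in the gas phase. Going from B3LYP-D3(BJ)/def2-SVP to PBE0-D3(BJ)/def2-TZVP//B3LYP-D3(BJ)/def2-SVP, in electronic energy in the gas phase, moves the barrier, counted from the separated molecules, by 0.1 kcal/mol: the two values count as about the same. The two ends of the step are separated there by a reaction energy of -93.4 kcal/mol in electronic energy between the separate, relaxed molecules of the two sides at PBE0-D3(BJ)/def2-TZVP//B3LYP-D3(BJ)/def2-SVP in the gas phase. The zero can also be moved, and with that change the saddle point has a barrier that comes to 4.5 kcal/mol in electronic energy above the complex of the two partners at PBE0-D3(BJ)/def2-TZVP//B3LYP-D3(BJ)/def2-SVP in the gas phase.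

The second single point brings a barrier that comes to 5.5 kcal/mol in electronic energy above the separated molecules at M06-2X/6-311+G(d,p)//B3LYP-D3(BJ)/def2-SVP in the gas phase. Going from B3LYP-D3(BJ)/def2-SVP to M06-2X/6-311+G(d,p)//B3LYP-D3(BJ)/def2-SVP, in electronic energy in the gas phase, raises the barrier, counted from the separated molecules, by 3.5 kcal/mol. For the whole step the same structures carry a reaction energy of -86.1 kcal/mol in electronic energy between the separate, relaxed molecules of the two sides at M06-2X/6-311+G(d,p)//B3LYP-D3(BJ)/def2-SVP in the gas phase.

The two remaining levels have names that begin alike, and they are best read one after the other. The first of them assigns a barrier that comes to 6.4 kcal/mol in electronic energy above the separated molecules at ωB97M-V/def2-TZVP//B3LYP-D3(BJ)/def2-SVP in the gas phase. Going from B3LYP-D3(BJ)/def2-SVP to ωB97M-V/def2-TZVP//B3LYP-D3(BJ)/def2-SVP, in electronic energy in the gas phase, raises the barrier, counted from the separated molecules, by 4.4 kcal/mol. Its value for the whole step is a reaction energy of -88.9 kcal/mol in electronic energy between the separate, relaxed molecules of the two sides at ωB97M-V/def2-TZVP//B3LYP-D3(BJ)/def2-SVP in the gas phase.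

The last single point assigns a barrier that comes to 6.3 kcal/mol in electronic energy above the separated molecules at ωB97X-D/def2-SVP//B3LYP-D3(BJ)/def2-SVP in the gas phase. Going from B3LYP-D3(BJ)/def2-SVP to ωB97X-D/def2-SVP//B3LYP-D3(BJ)/def2-SVP, in electronic energy in the gas phase, raises the barrier, counted from the separated molecules, by 4.3 kcal/mol. The whole step then closes with a reaction energy of -93.1 kcal/mol in electronic energy between the separate, relaxed molecules of the two sides at ωB97X-D/def2-SVP//B3LYP-D3(BJ)/def2-SVP in the gas phase.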